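Among the bonds to be made and broken in `CC[C:1](/[CH:5]=[N:4]/c1ccc(C(C)=O)cc1)=[N+:8]=[N-:6]>>CC[c:1]1[cH:5][n:4](-c2ccc(C(C)=O)cc2)[n:6][n:8]1`, N4-N6 is the one that forms, and none breaks. The step drawn here, read from left to right, is a ring closure of an alpha-diazoimine to a 1,2,3-triazole. The reactant is an open chain in which C1 carries an ethyl group and stands in a single bond to C5. C1 is also the carbon of the diazo group, drawn with double bonds along the chain of C1, N8 and N6, with a formal positive charge on N8 and a formal negative charge on the terminal atom N6. C5 bears one hydrogen and stands in a double bond to N4, the imine nitrogen. N4 carries a phenyl ring with an acetyl group in the para position. The new bond N4-N6 joins the imine nitrogen to the terminal diazo nitrogen, and the five atoms C1, C5, N4, N6 and N8 make up the five-membered ring of the product. In that ring the three nitrogens are consecutive, with N8 bonded to C1 and N4 bonded to C5. In a Kekulé drawing of the product, C5-C1 gains double-bond character, and N4-C5 and C1-N8 each drop to a single bond. The product bears no formal charge on any atom. The zero of every barrier is the minimum at the reactant end of the path; one level serves throughout, B3LYP-D3(BJ)/def2-SVP, and the energies are electronic; the structures are the gas-phase ones throughout, and a solvent model is laid on them in single-point calculations. For this step the calculation gives a barrier of 7.0 kcal/mol in the gas phase and of 7.8 kcal/mol in a conductor-like polarizable continuum model of acetonitrile: the change of medium shifts the barrier by +0.8 kcal/mol. Across the 39 steps counted in this class, a median shift of +0.8 kcal/mol is found, and a span of +0.7 kcal/mol to +1.0 kcal/mol for eight of ten; this step, itself not counted, lies within that span. Should a further step of the class come up, the barrier in the gas phase plus 0.8 kcal/mol serves as the estimate of the one in the conductor-like model of acetonitrile, plus or minus 0.2 kcal/mol, the farthest that the span runs from its median; the margin tells how well the one medium's barrier can stand in for the other's, nothing on the continuum model's accuracy. Put to this step, the rule gives 7.0 kcal/mol plus 0.8 kcal/mol, or 7.8 kcal/mol: to the tenth the barrier computed in the conductor-like model of acetonitrile; the barrier in the gas phase, left as it is, lies 0.8 kcal/mol from the value computed in the conductor-like model of acetonitrile.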